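`C[C:6](C)=[N+:5]=[N-:4].C/[CH:2]=[CH:3]/C1CCC1`

Five atoms make up the ring in which the bonds change: C6, N5, N4, C3 and C2. Take nothing on trust, and begin with the drawing. The step is `C[C:6](C)=[N+:5]=[N-:4].C/[CH:2]=[CH:3]/C1CCC1>>C[C:6]1(C)[N:5]=[N:4][C@@H:3](C2CCC2)[C@@H:2]1C`. The step drawn here, read from left to right, is a 1,3-dipolar cycloaddition of a diazo compound to an alkene.

Check the left side atom by atom. In the diazo compound, C6 carries two methyl groups and is joined by a double bond to N5. N5 is joined in turn by a double bond to the terminal N4, with a formal plus charge on N5 and a formal minus charge on N4. In the alkene, C2 and C3 share a double bond drawn trans. C2 carries a methyl group and one hydrogen, and C3 carries one hydrogen and a cyclobutyl ring of four carbons.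

Now the right side. C6 is joined to C2, N4 is joined to C3, and the five atoms are closed into one ring, with a double bond drawn between N5 and N4. Two bonds form, then: C6-C2 and N4-C3. Each carbon of the alkene gets its own partner: C2 goes to C6, and C3 goes to N4. C2-C3 drops to a single bond, and C6-N5 drops to a single bond too.

Numbers need stated terms, and a sceptic asks for them at the outset. In what follows, unless something else is named, barriers are counted from the complex of the two partners and given in electronic energy, in the gas phase, at B3LYP-D3(BJ)/def2-SVP. Likewise, bond orders are Wiberg bond orders in the IAO basis.

C6 and C2 are the pair to watch on one side of the ring, N4 and C3 on the other. How far apart do these atoms stand at the start of the stretch? In the calculation, the point at 1% of the stretch of the path in which the bonds change has an electronic energy at B3LYP-D3(BJ)/def2-SVP in the gas phase of 8.6 kcal/mol above the complex of the two partners, with 2.71 Å for C6-C2 (bond order 0.06), 2.61 Å for N4-C3 (0.06).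

Where on the path does the transition state lie? The transition state lies at 38% of the stretch of the path in which the bonds change. A place in per cent is one measure; what do the bond orders of C6-C2 and N4-C3 say there? Early or late is judged here by the bond orders: on average the two forming bonds have come 32% of their way at the transition state (early under 40%, late over 60%), which makes it early; the place on the way, in per cent of the stretch, is a second measure. And how high is this saddle point? It has a barrier that comes to 17.0 kcal/mol above the complex of the two partners, in electronic energy at B3LYP-D3(BJ)/def2-SVP in the gas phase. Beside it stands a barrier that comes to 18.8 kcal/mol above the complex of the two partners, in electronic energy at ωB97M-V/def2-TZVP//B3LYP-D3(BJ)/def2-SVP in the gas phase. Along the path the bonds change in one stage.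

How long are C6-C2 and N4-C3 further along the stretch, and what has become of the energy? There, the point at 75% of the stretch of the path in which the bonds change has an electronic energy at B3LYP-D3(BJ)/def2-SVP in the gas phase of 0.9 kcal/mol below the complex of the two partners, with 1.85 Å for C6-C2 (bond order 0.81), 1.90 Å for N4-C3 (0.72). At 75% of that stretch the path is not yet at its end: the energy there lies 27.6 kcal/mol above the minimum at the product end of the path. The calculation gives the step a reaction energy that comes to -28.5 kcal/mol between the minima at the two ends of the path, in electronic energy at B3LYP-D3(BJ)/def2-SVP in the gas phase. With the geometries unchanged, a better level, ωB97M-V/def2-TZVP, gives this step a reaction energy of -37.4 kcal/mol.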